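I start with the bonds to make and break, and the atom labels for them stand in `CC(=O)[C:7]#[N+:2][O-:9].CS[C:1]#[CH:8]>>CS[c:1]1[o:9][n:2][c:7](C(C)=O)[cH:8]1`. The step drawn here, read from left to right, is a 1,3-dipolar cycloaddition of a nitrile oxide to an alkyne. On the left sit two molecules. One is a nitrile oxide: C7 is triple-bonded to N2, which carries the formal plus charge, and N2 is singly bonded to O9, which carries the formal minus charge. An acetyl group sits on C7. The other molecule is a terminal alkyne: C1 and C8 share the triple bond, C8 carries a hydrogen, and C1 carries a methylthio group through its sulfur. On the right stands one molecule, an isoxazole, with a ring of five atoms. Two bonds are new: C7-C8, made to the carbon with the hydrogen, and O9-C1, made to the carbon with the sulfur. No pair of atoms bonded on the left is parted on the right. The two triple bonds are gone: in the ring, drawn with alternating bonds, C7-N2 and C8-C1 are double. The formal charges on N2 and O9 are gone too. The comparison is of electronic energies in the gas phase; one set of geometries, optimised at B3LYP-D3(BJ)/def2-SVP, serves both levels; by reaction energy is meant the difference between the separate, relaxed molecules of the two sides. The reaction energy of this step is -84.1 kcal/mol at M06-2X/def2-TZVP, -88.1 kcal/mol at ωB97M-V/def2-TZVP: the reaction energy shifts by -4.0 kcal/mol. Over 231 counted steps of this class, shifts run from -5.4 kcal/mol to -3.9 kcal/mol in eight cases of ten, with a median of -4.8 kcal/mol; this step is among those counted and lies inside that span. For a further step of this class, its reaction energy at M06-2X/def2-TZVP less 4.8 kcal/mol stands for the one at ωB97M-V/def2-TZVP, usually to within 0.9 kcal/mol (how far the span above reaches from its median); what the margin covers is the shift's spread among the counted steps, not the error of either level. Worked on this step, -84.1 kcal/mol less 4.8 kcal/mol makes -88.9 kcal/mol; at ωB97M-V/def2-TZVP the calculation gives -88.1 kcal/mol; the difference, 0.8 kcal/mol, is inside the margin.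

How often such an estimate holds was counted on some computed cases of the class; for further cases it may hold less often.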